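A: The forecaster had the structures, the list of bonds that change, the level and the medium. It had no energy, no length and no bond order from the calculation.

B: Then show me what it had.

A: The step as drawn is `C[C@@:2]12[C:5](=[O:10])[CH2:1][C@@H:7]1[NH:8]2>>C[C+:2]1[C:5]([O-:10])=[CH:1][CH2:7][NH:8]1`.

B: Walk me through the drawing.

A: The reactant is a bicycle: a three-membered ring holding the nitrogen, fused to a four-membered ring holding the carbonyl carbon. The product has one five-membered ring. In the labels, C2 carries the methyl group and N8 bridges C2 and C7. C5 bears O10, and C1 links C5 to C7. The two rings of the reactant share C2-C7. Going to the product, C2-C7 breaks, C1-H1 breaks and C7-H1 forms. C1-C5 rises to a double bond and C5-O10 drops to a single bond. The drawn product carries a formal positive charge on C2 and a formal negative charge on O10.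

B: What did the forecaster make of that?

A: The forecaster reasoned that the shared bond C2-C7 would be the weakest in the molecule. It pictured that bond parting heterolytically, with positive character on C2 and negative character on C7. The forecaster reasoned that H1 would then migrate from C1 to C7, and mistook it for a hydride, though a hydrogen moving to a negative carbon would formally go as a proton.

B: And the look of the transition state?

A: The forecaster expected a late transition state, with the cleavage of C2-C7 and the supposed hydride shift both advanced. It reasoned that H1 would sit between C1 and C7 with C1-H1 stretched.

B: What about the height of the barrier?

A: The forecaster reasoned that two bonds breaking in concert and the developing separation of charge would push the barrier up. It reasoned that the opening of the fused rings would pull the barrier down. It guessed one value for the barrier and one length each for C2-C7 and C1-H1 at the transition state.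

B: Now the calculation. Take the ring bond.

A: The optimised reactant has a C2-C7 distance of 1.53 Å at the reactant end of the path, and the saddle point shows a C2-C7 distance of 1.66 Å at the transition state. The forecast of 2.20 Å for C2-C7 came out 0.54 Å too long.

B: And the bond that H1 leaves?

A: In the calculation, the same two points give a C1-H1 distance of 1.10 Å at the reactant end of the path and a C1-H1 distance of 1.57 Å at the transition state. The forecast of 1.35 Å for C1-H1 came out 0.22 Å too short.

B: Where does H1 stand relative to C7?

A: The computed structures have a C7-H1 distance of 1.20 Å and a C7-H1 distance of 1.11 Å at the product end of the path.

B: Lengths alone leave the progress open. How far has each bond come?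

A: By bond order is meant the Wiberg bond order in the IAO basis, by charge the IAO charge, at B3LYP-D3(BJ)/def2-SVP. For the ring bond, C2-C7 has made 34% of its change in bond order at the transition state. On the two bonds of the migrating hydrogen, C1-H1 has made 79% of its change in bond order, and C7-H1 has made 54% of its change in bond order. Across the set, the three forming and breaking bonds have made 56% of their change in bond order on average. The blind forecast that the transition state would be late does not hold: the transition state is central.

B: What of the bonds around the enolate part of the ring?

A: The saddle point carries C1-C5 with a bond order of 1.28 at the transition state and C5-O10 with a bond order of 1.72, along with C2-N8 with a bond order of 1.03.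

B: How many saddle points does the path have?

A: The path runs in two stages through a single transition state, with no minimum between them.

B: That leaves the energies.

A: What follows is electronic energy at ωB97M-V/def2-TZVP on geometries from B3LYP-D3(BJ)/def2-SVP in the gas phase wherever nothing else is named, with each barrier counted from the minimum at the reactant end of the path. For the balance of the step, the calculation has a reaction energy in electronic energy between the minima at the two ends of the path at ωB97M-V/def2-TZVP//B3LYP-D3(BJ)/def2-SVP in the gas phase that comes to -7.1 kcal/mol.

B: And the climb?

A: The calculation gives a barrier in electronic energy above the minimum at the reactant end of the path at ωB97M-V/def2-TZVP//B3LYP-D3(BJ)/def2-SVP in the gas phase that comes to 93.7 kcal/mol. The blind forecast of 29.0 kcal/mol for the barrier in electronic energy above the minimum at the reactant end of the path at ωB97M-V/def2-TZVP//B3LYP-D3(BJ)/def2-SVP in the gas phase came out 64.7 kcal/mol too low.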